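Two bonds have to be made in `C[Si](C)(C)[N:1]=[N+:8]=[N-:5].C[CH:6]=[CH2:9]>>C[Si](C)(C)[N:1]1[N:8]=[N:5][CH2:9][C@H:6]1C`: N1-C6 and N5-C9. The step drawn here, read from left to right, is a 1,3-dipolar cycloaddition of an azide to an alkene.

What are the two molecules on the left? One is trimethylsilyl azide, `C[Si](C)(C)[N:1]=[N+:8]=[N-:5]`: a chain of three nitrogens, N1, N8 and N5, with the silicon on N1, a formal plus charge on N8 and a formal minus charge on N5. The other is propene, `[CH2:9]=[CH:6]C`, whose double bond joins C6, the carbon bearing the methyl group, to C9, the methylene end. And on the right? You find one molecule, `C[C@@H:6]1[CH2:9][N:5]=[N:8][N:1]1[Si](C)(C)C`, with a ring of five atoms that runs N1, N8, N5, C9, C6.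

Which end meets which? The silylated nitrogen N1 bonds to the methyl-bearing carbon C6, and the terminal nitrogen N5 bonds to the methylene end C9. The silyl group and the methyl group stand on neighbouring ring atoms. What is lost from the left side? N1-N8 drops to a single bond, and C6-C9 drops to a single bond. The formal charges on N8 and N5 are gone on the product side. What is new at C6? It is a stereocentre in the product, drawn as one enantiomer.

The class is one in which two molecules become one; geometries, harmonic frequencies and energies are all computed at B3LYP-D3(BJ)/def2-SVP in the gas phase; a reaction energy here is the product side's energy less the reactant side's, taken between the separate, relaxed molecules of the two sides; each species counts as an ideal gas at 1 atm, 298.15 K. This step's reaction energy: -21.7 kcal/mol in electronic energy, -3.9 kcal/mol in free energy; the correction is +17.8 kcal/mol. The entropy term alone comes to +15.0 kcal/mol: the product is one molecule where two moved and turned freely, and that motion is now vibration; the rest of the correction, +2.8 kcal/mol, is zero-point energy and thermal enthalpy. Across all classes, over 22,021 computed steps in which two molecules become one (none larger than 28 non-hydrogen atoms), the middle one of the corrections is +18.1 kcal/mol; four in five stay between +16.1 kcal/mol and +19.7 kcal/mol; where no class is known, add 18.1 kcal/mol to the electronic reaction energy and keep a margin of 2.0 kcal/mol. That count is mostly of cycloadditions, though, and a whole class of any kind can lie outside its margin, often at about 15 kcal/mol. Among 636 counted steps of this class the median correction is +17.5 kcal/mol; +16.6 kcal/mol to +18.5 kcal/mol holds four in five; the step told here stands inside that range. To estimate the reaction energy in free energy of a further step of this class, add 17.5 kcal/mol to its electronic reaction energy and allow 1.0 kcal/mol, as far as that range reaches from the median; such a margin covers the correction alone and says nothing of how accurate either reaction energy is. For this step the coarser estimate is -3.6 kcal/mol, the computed value -3.9 kcal/mol: 0.3 kcal/mol away, inside the coarser rule's margin of 2.0 kcal/mol. By the class's median, -21.7 kcal/mol plus 17.5 kcal/mol, the estimate for this step is -4.2 kcal/mol: a gap of 0.3 kcal/mol to the computed -3.9 kcal/mol, inside the class's margin of 1.0 kcal/mol; here the two rules come equally near.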